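`CC(C)/[CH:8]=[S+:2]/[O-:7].C[C:4]#[C:5]c1ccco1`

Student: How does the ring in this reaction close, and where on its path does the top lie?

Tutor: Begin with the ring of atoms in which the bonds change: C8, S2, O7, C4 and C5, five atoms in all at the transition state. The reaction as drawn, with those atoms labelled, is `CC(C)/[CH:8]=[S+:2]/[O-:7].C[C:4]#[C:5]c1ccco1>>CC(C)[C@H:8]1[S:2][O:7][C:4](C)=[C:5]1c1ccco1`. As drawn, from left to right, this step is a 1,3-dipolar cycloaddition of a sulfine (a thiocarbonyl oxide) to an alkyne.

Now read the two reactants off the drawing. In the sulfine, C8 carries an isopropyl group and one hydrogen and is doubly bonded to S2; S2 has the formal plus charge and carries O7, which has the formal minus charge. In the alkyne, C4 and C5 are joined by a triple bond; C4 carries a methyl group, and C5 carries a furan ring, attached through the ring carbon next to the ring oxygen.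

In the product, C8 is bonded to C5 and O7 to C4, so the five atoms stand in one ring, with S2 between C8 and O7 and a double bond between C4 and C5. The methyl group stays on C4 and the furan ring on C5. Two bonds form, C8-C5 and O7-C4. C8-S2 drops to a single bond, and C5-C4 drops to a double bond.

For the energies, the level is B3LYP-D3(BJ)/def2-SVP in the gas phase and the energies are given in electronic energy, unless something else is named; a barrier is counted from the complex of the two partners. For the bonds, by bond order is meant the Wiberg bond order in the IAO basis, by charge the IAO charge.

Where does the transition state lie? The transition state lies at 39% of the stretch of the path in which the bonds change, and judged by how far the bond changes have come, the transition state is early. Look at C8-C5 and O7-C4 there: 39% into the stretch of the path in which the bonds change, the electronic energy at B3LYP-D3(BJ)/def2-SVP in the gas phase stands at 20.3 kcal/mol above the complex of the two partners; C8-C5 is 2.30 Å long (bond order 0.30), O7-C4 is 2.06 Å long (0.33).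

How high is the barrier? The calculation gives a 20.3 kcal/mol barrier in electronic energy above the complex of the two partners at B3LYP-D3(BJ)/def2-SVP in the gas phase. Right beside it stands a 27.2 kcal/mol barrier in electronic energy above the complex of the two partners at ωB97M-V/def2-TZVP//B3LYP-D3(BJ)/def2-SVP in the gas phase.

And do C8-C5 and O7-C4 change together or one after the other? C8-C5 and O7-C4 are about equally far along at the transition state. C8-C5 reaches half of its change at 53% of the stretch of the path in which the bonds change, and O7-C4 reaches half of its change at 53% of that stretch.

In how many stages does the path run? The path runs in one stage.

Then stay with C8-C5 and O7-C4: 76% into the stretch of the path in which the bonds change, the electronic energy at B3LYP-D3(BJ)/def2-SVP in the gas phase stands at 8.0 kcal/mol below the complex of the two partners; C8-C5 is 1.88 Å long (bond order 0.79), O7-C4 is 1.59 Å long (0.87).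

At 76% of that stretch the path is not yet at its end: the energy there lies 48.5 kcal/mol above the minimum at the product end of the path. The step has a -56.5 kcal/mol reaction energy in electronic energy between the minima at the two ends of the path at B3LYP-D3(BJ)/def2-SVP in the gas phase. Oxidised sulfur needs a larger basis than def2-SVP. This step's reaction energy is better taken from ωB97M-V/def2-TZVP, which on the same geometries gives -47.7 kcal/mol.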